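`c1csc([C:4]#[CH:9])c1.Cl[B:1](Cl)[Cl:2]`

C4-B1, C9-Cl2 and B1-Cl2 are the bonds to settle in `c1csc([C:4]#[CH:9])c1.Cl[B:1](Cl)[Cl:2]>>Cl[B:1](Cl)/[C:4](c1cccs1)=[CH:9]\[Cl:2]`: which of them have to be made, which have to be broken, and what stands at the atoms that carry them? As drawn, from left to right, this step is a haloboration of an alkyne, boron and the halogen adding to one side over four centres.

Two molecules stand on the left. One is a thiophene, a five-membered ring with one sulfur atom, that carries an ethynyl group on a ring carbon next to the sulfur. The two carbons of that terminal alkyne are C4, which bears the ring, and C9, which bears the hydrogen. The other molecule is boron trichloride, with B1 as its boron and Cl2 as one of its three chlorine atoms. One molecule stands on the right, an alkene with a dichloroboryl group. Two bonds form: C4-B1 joins boron to the ring-bearing carbon, and C9-Cl2 joins chlorine to the hydrogen-bearing carbon. One bond breaks: B1-Cl2 is lost, and Cl2 passes from boron to carbon. C4-C9 is a triple bond on the left and a double bond on the right. As drawn, B1 and Cl2 stand cis across that double bond. No atom carries a formal charge on either side.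

Energies, geometries and harmonic frequencies alike come from B3LYP-D3(BJ)/def2-SVP, gas phase; in this class two molecules become one; both reaction energies are taken between the separate, relaxed molecules of the two sides, the reactant side's energy being taken off the product side's; free energies are for ideal gases at 298.15 K, each species at 1 atm. This step has an electronic reaction energy of -18.8 kcal/mol; in free energy it stands at -5.8 kcal/mol: a correction of +13.0 kcal/mol. Two molecules end as one, so free motion has turned into vibration: the entropy term alone comes to +10.7 kcal/mol; zero-point energy and thermal enthalpy make up the other +2.3 kcal/mol of the correction. Over all 22,021 computed steps in which two molecules become one, whatever their class, none larger than 28 non-hydrogen atoms, around a median of +18.1 kcal/mol, four in five of the corrections lie from +16.1 kcal/mol to +19.7 kcal/mol; so a step of no known class is estimated by its electronic reaction energy plus 18.1 kcal/mol, with 2.0 kcal/mol as the margin. The margin is too narrow for some kinds of joining, though, whose correction is only about 15 kcal/mol. +13.7 kcal/mol is the median correction of 62 counted steps of this one class; four in five of them lie from +12.6 kcal/mol to +14.6 kcal/mol; this step's own correction lies inside that range. The reaction energy in free energy of a further step of this class is estimated by its electronic reaction energy plus 13.7 kcal/mol, the margin being 1.1 kcal/mol, that range's farthest reach from its median; neither margin says how accurate a reaction energy is at this level: each measures the spread of the correction. Here the rule by the count of molecules yields -0.7 kcal/mol and the calculation -5.8 kcal/mol: a gap of 5.1 kcal/mol, outside that rule's margin of 2.0 kcal/mol. Worked with the class's median, -18.8 kcal/mol plus 13.7 kcal/mol comes to -5.1 kcal/mol, 0.7 kcal/mol from the computed -5.8 kcal/mol, inside the class's margin of 1.1 kcal/mol; on this step the class's rule is the closer of the two.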